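`CCC[C@H:5]1[CH2:7][C:8](=O)[O:4]1`

A propyl chain sits on C5 and a carbonyl oxygen on C8 in `CCC[C@H:5]1[CH2:7][C:8](=O)[O:4]1>>CCC[CH:5]=[O:4].O=[C:8]=[CH2:7]`, and these are the groups at the reacting atoms of this step. As drawn, from left to right, this step is a [2+2] cycloreversion of a beta-lactone to a ketene and a carbonyl compound.

The molecule on the left, `CCC[C@H:5]1[CH2:7][C:8](=O)[O:4]1`, is a cyclic ester with a four-membered ring of three carbons and one oxygen. Round that ring, O4 is bonded to C5 and C8, and C7 is bonded to C5 and C8. C5 is the one stereocentre: it carries the propyl chain, one hydrogen, O4 and C7. C7 is a methylene carbon with two hydrogens and no other group. C8 is the carbonyl carbon of the ester, with a double bond to an oxygen outside the ring and single bonds to O4 and C7.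

Two ring bonds break: C7-C5 and O4-C8. These two bonds share no atom. The four ring atoms end up as two pairs, C5 with O4 and C7 with C8. In each pair the bond that remains gains order: C5-O4 rises to a double bond, and C7-C8 rises to a double bond. No bond in the propyl chain changes, and no hydrogen changes its carbon.

In the aldehyde `CCC[CH:5]=[O:4]`, C5 now bears the propyl chain, its hydrogen and a double bond to O4, and the stereocentre is gone. In the ketene `[CH2:7]=[C:8]=O`, C7 bears its two hydrogens and a double bond to C8, and C8 bears double bonds to C7 and to the former carbonyl oxygen.

Counted from the reactant at its lowest located minimum; in this class one molecule passes through the saddle point; all at B3LYP-D3(BJ)/def2-SVP in the gas phase, the geometries and harmonic frequencies too. The energy that vibrations keep at absolute zero, the zero-point energy, differs between starting point and saddle point: that difference is added. 54.1 kcal/mol in electronic energy, 50.8 kcal/mol with zero-point energy: a correction of -3.3 kcal/mol. 166 reactions counted for the class: a median correction of -3.0 kcal/mol, four in five between -3.5 kcal/mol and -2.6 kcal/mol. For a further reaction of the class: its electronic barrier less 3.0 kcal/mol, margin 0.5 kcal/mol: enough in at least four of five counted reactions. 54.1 kcal/mol less 3.0 kcal/mol leaves 51.1 kcal/mol; computed: 50.8 kcal/mol; the gap, 0.3 kcal/mol, lies inside the margin.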